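`CCC(=O)[C:5]#[C:9][CH2:4][O:7][CH:6]=[CH2:8]`

Bonds at stake: C8-C5 has to form and O7-C4 has to break, in `CCC(=O)[C:5]#[C:9][CH2:4][O:7][CH:6]=[CH2:8]>>CCC(=O)[C:5]([CH2:8][CH:6]=[O:7])=[C:9]=[CH2:4]`. As drawn, from left to right, this step is a propargyl Claisen-type [3,3]-sigmatropic rearrangement to an allene. The reactant is an ether. Its oxygen O7 carries a vinyl group on one side, made of the CH carbon C6 and the terminal methylene C8, and a propargyl methylene, C4, on the other. C4 is joined to the alkyne carbon C9, and the other alkyne carbon, C5, carries a propanoyl group, a ketone carbonyl with an ethyl group on it. The product is an allene with C5, C9 and C4 as its three carbons, C4 being a terminal methylene. C5 bears the propanoyl group and also the methylene C8, which leads on to the aldehyde carbon C6 and its oxygen O7. New on the product side is C8-C5, which joins the vinyl terminus to the alkyne carbon bearing the ketone. Gone is O7-C4, the ether bond to the propargyl methylene. C6-O7 rises to a double bond, as does C4-C9, and C8-C6 drops to a single bond. C9-C5 is triple on the left and double on the right. The comparison is of electronic energies in the gas phase; each reaction energy is taken between the reactant and the product, each at its lowest located minimum; the two levels differ in how the energy is computed, not in the structures: the geometries are those of B3LYP-D3(BJ)/def2-SVP. For this step the calculation gives a reaction energy of -22.9 kcal/mol at M06-2X/def2-TZVP and of -25.9 kcal/mol at ωB97M-V/def2-TZVP, a shift of -3.0 kcal/mol. Over 197 counted steps of this class, the shift has a median of -3.1 kcal/mol, eight of ten from -3.8 kcal/mol to -2.7 kcal/mol; among those counted, this step lies inside that span. As to a further step of the class, the class's rule gives that step's reaction energy at ωB97M-V/def2-TZVP as the one at M06-2X/def2-TZVP less 3.1 kcal/mol, allowing 0.7 kcal/mol, as far as that span reaches from the median; such a margin covers the move from one level to the other and says nothing of the error left at the second. For this step the rule yields -22.9 kcal/mol less 3.1 kcal/mol, that is -26.0 kcal/mol; the value computed at ωB97M-V/def2-TZVP is -25.9 kcal/mol, a gap of 0.1 kcal/mol, inside the margin.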